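`O=CC[C@@H]1[C@]2(CCCC(C)(C)[C@@H]2CC([C:9]1=[CH2:6])=O)C.[C:4](C)(C)C`

C6-C4 and C6-C9 are the two bonds that matter in this step: `O=CC[C@@H]1[C@]2(CCCC(C)(C)[C@@H]2CC([C:9]1=[CH2:6])=O)C.[C:4](C)(C)C>>C1CCC([C@@H]2CC([C:9]([C@H](CC=O)[C@]21C)[CH2:6][C:4](C)(C)C)=O)(C)C`. C6-C4 forms, C6-C9 becomes a single bond, and nothing breaks outright. The step is an attack of a carbon radical at the methylene carbon of an alkene that bears a carbonyl group.

What sits around the reacting atoms? C6 is a methylene carbon, joined to C9 and two hydrogens. C9 is a ring atom, bonded on one side to the ketone carbon and on the other to the ring carbon that bears the side chain ending in an aldehyde. C4 carries three methyl groups and the unpaired electron. In the product, C9 carries the unpaired electron as drawn.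

That much the drawing gives. It is silent on the transition state, so what has to be known there? How close must C4 come to C6, and has C6-C9 stretched at that point? The calculation returns a C6-C4 length of 2.40 Å in the transition structure, alongside a C6-C9 distance of 1.35 Å in the transition state.

A single length proves little without a yardstick, so what does C6-C9 measure on either side? The two values are a C6-C9 distance of 1.33 Å at the reactant end and a C6-C9 distance of 1.49 Å at the path's end. And what does the new bond measure once it is made? C6-C4 comes out with C6-C4 of length 1.56 Å in the path's last minimum.

Only now can the energy be asked about: how high is the step, and where does it finish? For the terms of that answer, barriers start from the partners' complex, as gas-phase free energy (low modes after Grimme, 298 K, 1 atm). Behind the structures and energies stands OrbMol v2 (a neural network potential). The step carries a barrier of 6.6 kcal/mol. The whole step comes with a -21.0 kcal/mol reaction energy between the two end minima. One arrangement and conformer of the partners was followed, and a lower one is not ruled out. The potential aims to copy ωB97M-V in def2-TZVPD.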